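`CN(C)C(=O)c1cc[c:7](-[c:8]2[n:5][o:1][c:3](=O)[o:4]2)cn1`

The pyridine ring of the reactant carries a dimethylamide group on the carbon next to its ring nitrogen. A further ring carbon, C7, bears a five-membered ring through C8. In that ring C8 has N5 and O4 as neighbours, N5 is joined to O1, and the carbonyl carbon C3 stands between O1 and O4. The reaction as drawn is `CN(C)C(=O)c1cc[c:7](-[c:8]2[n:5][o:1][c:3](=O)[o:4]2)cn1>>CN(C)C(=O)c1cc[c:7]([N:5]=[C:8]=[O:4])cn1.O=[C:3]=[O:1]`. The step drawn here, read from left to right, is a loss of carbon dioxide from a dioxazolone to an isocyanate (the Lossen type). Reading the two sides, C7-N5 forms, while C7-C8, N5-O1 and C3-O4 break. C8-O4 rises to a double bond, and O1-C3 rises to a double bond in the carbon dioxide. The atoms N5, C8 and O4 stay on the pyridine ring as the isocyanate group, and C3 leaves with O1.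

How high should the climb be? The forecaster reasoned that the main cost would lie in cleaving N5-O1 and C3-O4. It reasoned that the developing carbon dioxide and the aryl group's new bond to nitrogen would offset part of that cost. The forecaster judged the amide-bearing pyridine ring electron-poor and reluctant to migrate, and it expected a nudge upward in the barrier. The forecaster inferred its figure from the moderate heating that it assumed such rings to need. For the overall energy change, the forecaster reasoned that carbon dioxide would be among the most stable small molecules and that the aryl isocyanate would bring two strong cumulated double bonds. It argued that the reactant would carry a weak nitrogen-oxygen bond and a high-energy cyclic carbonate. The forecaster concluded that the electronic energy should be strongly downhill.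

In what follows, the level is ωB97M-V/def2-TZVP//B3LYP-D3(BJ)/def2-SVP in the gas phase and the energies are given in electronic energy, unless something else is named; a barrier is counted from the reactant at its lowest located minimum. The calculation gives a barrier in electronic energy above the reactant at its lowest located minimum at ωB97M-V/def2-TZVP//B3LYP-D3(BJ)/def2-SVP in the gas phase that comes to 44.9 kcal/mol. The blind forecast of 31.0 kcal/mol for the barrier in electronic energy above the reactant at its lowest located minimum at ωB97M-V/def2-TZVP//B3LYP-D3(BJ)/def2-SVP in the gas phase lies 13.9 kcal/mol under the calculated value.

The count can also start at the end of the path itself. That starting point yields a barrier in electronic energy above the minimum at the reactant end of the path at ωB97M-V/def2-TZVP//B3LYP-D3(BJ)/def2-SVP in the gas phase that comes to 44.9 kcal/mol.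

The same structures can be taken through other levels. With the saddle point and the minima on both sides kept as optimised at B3LYP-D3(BJ)/def2-SVP, the barrier in electronic energy above the reactant at its lowest located minimum in the gas phase comes to 42.4 kcal/mol at B3LYP-D3(BJ)/def2-SVP, 41.4 kcal/mol at B3LYP-D3(BJ)/6-31G(d), 37.9 kcal/mol at B3LYP-D3(BJ)/def2-TZVP, 49.7 kcal/mol at M06-2X/def2-TZVP and 44.9 kcal/mol at ωB97M-V/def2-TZVP. Set against the level of the geometry, the shifts are these. Going from B3LYP-D3(BJ)/def2-SVP to B3LYP-D3(BJ)/6-31G(d)//B3LYP-D3(BJ)/def2-SVP, in electronic energy in the gas phase, moves the barrier, counted from the reactant at its lowest located minimum, by 1.0 kcal/mol, which counts as about the same. Going from B3LYP-D3(BJ)/def2-SVP to B3LYP-D3(BJ)/def2-TZVP//B3LYP-D3(BJ)/def2-SVP, in electronic energy in the gas phase, lowers the barrier, counted from the reactant at its lowest located minimum, by 4.5 kcal/mol. Going from B3LYP-D3(BJ)/def2-SVP to M06-2X/def2-TZVP//B3LYP-D3(BJ)/def2-SVP, in electronic energy in the gas phase, raises the barrier, counted from the reactant at its lowest located minimum, by 7.3 kcal/mol.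

The continuum models come last. For acetonitrile, going from the gas phase to a conductor-like polarizable continuum model of acetonitrile at B3LYP-D3(BJ)/def2-SVP, in electronic energy, moves the barrier, counted from the reactant at its lowest located minimum, by 0.0 kcal/mol, which counts as about the same, and going from the gas phase to the SMD (solvation model based on density) continuum model of acetonitrile at B3LYP-D3(BJ)/def2-SVP, in electronic energy, moves the barrier, counted from the reactant at its lowest located minimum, by 0.2 kcal/mol, which counts as about the same. For toluene, going from the gas phase to a conductor-like polarizable continuum model of toluene at B3LYP-D3(BJ)/def2-SVP, in electronic energy, moves the barrier, counted from the reactant at its lowest located minimum, by 0.1 kcal/mol, which counts as about the same, and going from the gas phase to the SMD (solvation model based on density) continuum model of toluene at B3LYP-D3(BJ)/def2-SVP, in electronic energy, moves the barrier, counted from the reactant at its lowest located minimum, by 0.0 kcal/mol, which counts as about the same.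

The path ends with a reaction energy in electronic energy between the minima at the two ends of the path at ωB97M-V/def2-TZVP//B3LYP-D3(BJ)/def2-SVP in the gas phase that comes to -41.6 kcal/mol. The geometry's level gives a reaction energy in electronic energy between the minima at the two ends of the path at B3LYP-D3(BJ)/def2-SVP in the gas phase that comes to -47.0 kcal/mol. Full separation gives a reaction energy in electronic energy between the separate, relaxed molecules of the two sides at ωB97M-V/def2-TZVP//B3LYP-D3(BJ)/def2-SVP in the gas phase that comes to -39.0 kcal/mol. The blind forecast of -57.0 kcal/mol for the reaction energy in electronic energy between the separate, relaxed molecules of the two sides at ωB97M-V/def2-TZVP//B3LYP-D3(BJ)/def2-SVP in the gas phase lies 18.0 kcal/mol under the calculated value.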